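The forecaster saw the drawn structures, the two bonds that change, the level and the medium; it saw no computed energy, length or charge. The reactant is `C=C/N=C\C(N)=O`, written with labels as `NC(=O)/C=[N:5]\C=[CH2:4]`. A terminal vinyl carbon, C4, carries the hydrogen H4. One carbon lies between C4 and the imine nitrogen N5, and the imine carbon beyond N5 carries a primary amide group. In the product, `[H]/[C-:4]=C/[NH+:5]=C\C(N)=O`, the former H4 stands on N5, which is drawn with a positive formal charge, and C4 is drawn with a negative one. Only two bonds are involved. C4-H4 breaks. N5-H4 forms. The reacting atoms C4, the carbon between, N5 and H4 close a ring of four atoms at the transition state.

From these structures the forecaster reasoned that a hydrogen bridging the two ends of so small a ring would find no favourable orbital pathway for its shift. It reasoned further that the lone pair left on C4 would lie in an in-plane orbital and could not spread into the neighbouring pi system. The amide group and the vinyl fragment were expected to help the cationic nitrogen somewhat (probably a mistake for the amide, which is attached through its carbonyl carbon and withdraws electrons), but the forecaster judged that this help could not make up for a localised carbanion standing alone in the gas phase. A costly product and a costly four-centre arrangement should, the forecaster argued, combine into a very high barrier. The forecaster concluded that the transition state would be late and would look like the charge-separated product. The hydrogen was accordingly expected to be past the midpoint of its journey, with C4-H4 stretched beyond its ordinary length. The forecaster thought that N5-H4 would be the shorter of the two contacts, and that it would stand only moderately above its finished value.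

The geometry comes before the energy. At the start of the path the optimised structure has C4-H4 measuring 1.09 Å at the reactant end of the path. At the saddle point the same bond appears as C4-H4 measuring 1.60 Å at the transition state. The forecast of 1.42 Å for C4-H4 came out 0.18 Å too short. The other contact of the hydrogen is found as N5-H4 measuring 1.21 Å, and the path closes with N5-H4 measuring 1.03 Å at the product end of the path. On this distance, the blind forecast of 1.28 Å for N5-H4 at the transition state came out 0.07 Å too long, which counts as a hit.

How the electrons are shared needs a convention: the bond orders are of Wiberg's kind, in the IAO basis and the charges are IAO charges, at B3LYP-D3(BJ)/def2-SVP. The saddle point shows a bond order of 0.53 for N5-H4 at the transition state and a bond order of 0.34 for C4-H4. Counted as progress, N5-H4 stands at 65% of its change in bond order, and C4-H4 stands at 67% of its change in bond order. Along the path C4-H4 and N5-H4 change together, and the path has a single stage. The charges can be followed atom by atom. The carbon goes from C4 with a charge of -0.28 e at the reactant end of the path to C4 with a charge of -0.40 e at the transition state. The nitrogen goes from N5 with a charge of -0.23 e at the reactant end of the path to N5 with a charge of -0.12 e at the transition state. As to the place of the saddle point along the path, the blind forecast that the transition state would be late holds: the transition state is late.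

The energies remain, and for them the level is ωB97M-V/def2-TZVP//B3LYP-D3(BJ)/def2-SVP in the gas phase and the energies are given in electronic energy, unless something else is named; a barrier is counted from the minimum at the reactant end of the path. Between its two ends the step has a reaction energy in electronic energy between the minima at the two ends of the path at ωB97M-V/def2-TZVP//B3LYP-D3(BJ)/def2-SVP in the gas phase that comes to 61.1 kcal/mol. The climb to the four-membered saddle point is obtained as a barrier of 68.7 kcal/mol in electronic energy above the minimum at the reactant end of the path at ωB97M-V/def2-TZVP//B3LYP-D3(BJ)/def2-SVP in the gas phase. For this quantity, the blind forecast of 72.0 kcal/mol for the barrier in electronic energy above the minimum at the reactant end of the path at ωB97M-V/def2-TZVP//B3LYP-D3(BJ)/def2-SVP in the gas phase came out 3.3 kcal/mol too high.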